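How high is the barrier of this step, when one saddle point can be quoted as so many different numbers?

Let us start with the drawing, before any energy: `[CH2:3]=[S+:1][O-:9].CO/[CH:4]=[CH:8]/C=O>>CO[C@@H:4]1[O:9][S:1][CH2:3][C@H:8]1C=O`. On the left, C3 is a methylene end bonded to S1, and S1 carries O9; the formal positive charge stands on S1 and the formal negative charge on O9. On the alkene, C4 bears a methoxy group and C8 bears a formyl group. On the right, C3-C8 is a new bond and O9-C4 is a new bond, and C8-C4 and S1-C3 each drop to a single bond. The atoms O9, S1, C3, C8 and C4 now make up a ring of five atoms, and the methoxy and formyl groups stay on it.

As drawn, from left to right, this step is a 1,3-dipolar cycloaddition of a sulfine (a thiocarbonyl oxide) to an alkene.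

The saddle point in question is the endo one, with the formyl group s-cis to the C8-C4 double bond. How high does it stand above the separated molecules? How far does that height move with the kind of energy, with the level of theory and with a solvent model?

We need a convention for the first answer. What follows is electronic energy at ωB97M-V/def2-TZVP on geometries from B3LYP-D3(BJ)/def2-SVP in the gas phase wherever nothing else is named, with each barrier counted from the separated molecules. The calculation assigns the step a barrier of 15.1 kcal/mol in electronic energy above the separated molecules at ωB97M-V/def2-TZVP//B3LYP-D3(BJ)/def2-SVP in the gas phase.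

Now walk through the kinds of energy. Zero-point energy is the vibrational energy that molecules keep even in their lowest vibrational state. With that term included, the step shows a barrier of 16.5 kcal/mol in electronic energy with zero-point energy above the separated molecules at ωB97M-V/def2-TZVP//B3LYP-D3(BJ)/def2-SVP in the gas phase. Next comes a barrier of 15.9 kcal/mol in enthalpy above the separated molecules at ωB97M-V/def2-TZVP//B3LYP-D3(BJ)/def2-SVP in the gas phase. Free energy enters at this point, and the step then shows a barrier of 29.0 kcal/mol in free energy (harmonic, 1 atm) above the separated molecules at ωB97M-V/def2-TZVP//B3LYP-D3(BJ)/def2-SVP in the gas phase. Giving the low modes their own treatment brings a barrier of 29.3 kcal/mol in free energy (low modes after Grimme, 1 atm) above the separated molecules at ωB97M-V/def2-TZVP//B3LYP-D3(BJ)/def2-SVP in the gas phase. Changing the standard state brings a barrier of 27.1 kcal/mol in free energy (harmonic, 1 M) above the separated molecules at ωB97M-V/def2-TZVP//B3LYP-D3(BJ)/def2-SVP in the gas phase, and with the low modes so treated it brings a barrier of 27.4 kcal/mol in free energy (low modes after Grimme, 1 M) above the separated molecules at ωB97M-V/def2-TZVP//B3LYP-D3(BJ)/def2-SVP in the gas phase.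

Now return to the bare electronic energy and vary the method on the same structures. Keeping the structures of the saddle point and of the minima on both sides as B3LYP-D3(BJ)/def2-SVP gave them, the barrier in electronic energy above the separated molecules in the gas phase is 4.2 kcal/mol at B3LYP-D3(BJ)/def2-SVP, 8.3 kcal/mol at M06-2X/6-311+G(d,p), 3.7 kcal/mol at PBE0-D3(BJ)/def2-SVP, 12.2 kcal/mol at ωB97X-D/6-311+G(d,p) and 15.1 kcal/mol at ωB97M-V/def2-TZVP. Each shift below starts from the method that supplied the geometries. For the first comparison, in electronic energy in the gas phase, the change from B3LYP-D3(BJ)/def2-SVP to PBE0-D3(BJ)/def2-SVP//B3LYP-D3(BJ)/def2-SVP moves the barrier, counted from the separated molecules, by 0.5 kcal/mol, which counts as about the same. For the second, in electronic energy in the gas phase, the change from B3LYP-D3(BJ)/def2-SVP to M06-2X/6-311+G(d,p)//B3LYP-D3(BJ)/def2-SVP raises the barrier, counted from the separated molecules, by 4.1 kcal/mol. For the third, in electronic energy in the gas phase, the change from B3LYP-D3(BJ)/def2-SVP to ωB97X-D/6-311+G(d,p)//B3LYP-D3(BJ)/def2-SVP raises the barrier, counted from the separated molecules, by 8.1 kcal/mol.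

The surroundings are the last thing to vary, through four continuum treatments. With the first pair, going from the gas phase to a conductor-like polarizable continuum model of toluene at B3LYP-D3(BJ)/def2-SVP, in electronic energy, raises the barrier, counted from the separated molecules, by 1.9 kcal/mol, and going from the gas phase to the SMD (solvation model based on density) continuum model of toluene at B3LYP-D3(BJ)/def2-SVP, in electronic energy, raises the barrier, counted from the separated molecules, by 1.3 kcal/mol. With the second pair, going from the gas phase to a conductor-like polarizable continuum model of acetonitrile at B3LYP-D3(BJ)/def2-SVP, in electronic energy, raises the barrier, counted from the separated molecules, by 3.6 kcal/mol, and going from the gas phase to the SMD (solvation model based on density) continuum model of acetonitrile at B3LYP-D3(BJ)/def2-SVP, in electronic energy, raises the barrier, counted from the separated molecules, by 2.4 kcal/mol.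

Beyond the saddle point lies the closed ring, `CO[C@@H]1OSC[C@H]1C=O`. The path shows a reaction energy in electronic energy between the minima at the two ends of the path at B3LYP-D3(BJ)/def2-SVP in the gas phase that comes to -32.9 kcal/mol. The path also shows a reaction energy in electronic energy between the minima at the two ends of the path at ωB97M-V/def2-TZVP//B3LYP-D3(BJ)/def2-SVP in the gas phase that comes to -29.3 kcal/mol.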